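Start with the groups in `C=[CH:2][CH:6]=O.C/[CH:5]=[CH:4]\N>>C=[CH:2][C@H:5](C)[C@H:4](N)[CH:6]=O`. On the left stands a small aldehyde: C6 carries the carbonyl oxygen and one hydrogen, and it is bonded to C2, the inner carbon of a vinyl group. Beside it stands a propene with an amino group: C4 bears that amino group and one hydrogen, C5 bears a methyl group and one hydrogen, and C4 and C5 share a double bond, with the methyl and amino groups drawn on the same side of it. The step makes one molecule of the two. What is called its class here: steps of two public data sets, computed anew, whose bonds form, break and change in order between the same elements and in the same pattern as this one's.

Two bonds form and one breaks. C6-C2, the single bond between the aldehyde carbon and the vinyl group, breaks. C4-C6 forms, joining the aldehyde carbon to the carbon that bears the amino group. C5-C2 forms, joining the inner vinyl carbon to the carbon that bears the methyl group. C4-C5 drops to a single bond. The methylene end of the vinyl group and the carbonyl oxygen take no part in these changes: the double bonds they sit in are drawn alike on both sides. At the saddle point C2, C4, C5 and C6 form a ring of four atoms. The product is an open chain in which C4 bears the amino group and the aldehyde group, C5 bears the methyl group and the vinyl group, and both carbons are drawn as neighbouring stereocentres with a defined configuration.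

Barriers from the separated molecules, in electronic energy, in the gas phase, on geometries optimised at B3LYP-D3(BJ)/def2-SVP. This step's barrier reads 57.9 kcal/mol at M06-2X/def2-TZVP and 58.2 kcal/mol at ωB97M-V/def2-TZVP, a move by +0.3 kcal/mol. Of its class 189 steps are computed alike: for them that move has a median of +0.1 kcal/mol, and eight of ten lie between -1.0 kcal/mol and +1.5 kcal/mol: this step lies inside that span. Between M06-2X/def2-TZVP and ωB97M-V/def2-TZVP the class's median move is small, +0.1 kcal/mol: on a next step of this class computed alike it is the allowance that counts: 1.4 kcal/mol around the barrier at M06-2X/def2-TZVP with the median added, as in eight of ten or more of these steps. On this step itself 57.9 kcal/mol with the median added gives 58.0 kcal/mol, 0.2 kcal/mol from the 58.2 kcal/mol at ωB97M-V/def2-TZVP: within that allowance; taken as it is, the barrier at M06-2X/def2-TZVP misses that at ωB97M-V/def2-TZVP by 0.3 kcal/mol; this step is itself among the 189 steps counted.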